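What did the forecaster have to go on? Only the drawn structures, the bonds that change, the level of theory and the medium; no energy, no distance and no bond order of the calculation was in view. The reaction is `C[Si](C)(C)[N:9]=[N+:8]=[N-:4].COC(=O)[CH:3]=[CH2:6]>>COC(=O)[C@@H:3]1[N:9]([Si](C)(C)C)[N:8]=[N:4][CH2:6]1`, and partner A is `C[Si](C)(C)[N:9]=[N+:8]=[N-:4]`, which bears N4, N8 and N9, and partner B is `[CH2:6]=[CH:3]C(=O)OC`, which bears C3 and C6. As drawn, N9 carries the trimethylsilyl group and N4 is the free end of the chain of three nitrogen atoms. C3 carries the ester group and C6 is the methylene end. N9-C3 forms and N4-C6 forms, so a ring closes.

How did the reasoning run from there? The forecaster reasoned that the ester group pulls density out of the alkene, so that the filled orbital of the nitrogen chain would give into the empty orbital of the alkene. It reasoned, mistakenly, that this filled orbital weighs most on N4 (in an azide it weighs most on the substituted nitrogen, here N9), and it reasoned that the empty one weighs most on C6. The N4-C6 contact was therefore expected to be the tighter of the two at the saddle point, and N9-C3 was expected to be the longer one. For the barrier, the forecaster thought that additions of this kind are sluggish and that the silyl group would help only slightly. For the place of the saddle point, the forecaster argued that two closed-shell partners joining with no great release of energy should meet roughly midway along the path.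

What has to be known first is whether a saddle point of this kind exists at all. The optimised structure, in which the reacting atoms form a ring of five, has a single imaginary frequency of 434i cm-1. The next question is how close N9 and C3 have come there. The geometry shows an N9-C3 distance of 2.11 Å at the transition state, against an N9-C3 distance of 1.48 Å at the product end of the path. On that contact, the blind forecast of 2.40 Å for N9-C3 at the transition state was 0.29 Å too long. And the other end of the ring? There the calculation finds an N4-C6 distance of 2.01 Å, on its way to an N4-C6 distance of 1.48 Å at the product end of the path. The blind forecast of 2.15 Å for N4-C6 at the transition state was 0.14 Å too long, which counts as a hit.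

How high is the climb? An energy means nothing until its convention is fixed: unless something else is named, an energy here is an electronic energy with zero-point energy at ωB97M-V/def2-TZVP on geometries from B3LYP-D3(BJ)/def2-SVP in the gas phase, and a barrier is counted from the complex of the two partners. It also helps to ask where the cost arises when the partners are taken apart. In that analysis the 26.6 kcal/mol of electronic energy to distort partner A, the 8.9 kcal/mol of electronic energy to distort partner B and the electronic interaction energy of -23.5 kcal/mol between them add up to the barrier of 12.0 kcal/mol in electronic energy above the separated molecules at B3LYP-D3(BJ)/def2-SVP in the gas phase. From the complex, the step has a 25.0 kcal/mol barrier in electronic energy with zero-point energy above the complex of the two partners at ωB97M-V/def2-TZVP//B3LYP-D3(BJ)/def2-SVP in the gas phase. Held against this value, the blind forecast of 22.0 kcal/mol for the barrier in electronic energy with zero-point energy above the complex of the two partners at ωB97M-V/def2-TZVP//B3LYP-D3(BJ)/def2-SVP in the gas phase was 3.0 kcal/mol too low. What lies beyond the saddle point is a reaction energy of -14.2 kcal/mol in electronic energy with zero-point energy between the minima at the two ends of the path at ωB97M-V/def2-TZVP//B3LYP-D3(BJ)/def2-SVP in the gas phase.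

One question is left: where along the path does the saddle point stand? Distances alone do not answer it, and a measure of bonding is needed; the charges are IAO charges and the bond orders are of Wiberg's kind, in the IAO basis, at B3LYP-D3(BJ)/def2-SVP. By that measure N9-C3 stands at 37% of its change in bond order at the transition state, and N4-C6 stands at 46% of its change in bond order. On average the two forming bonds stand at 41% of their change in bond order. As to the position, the blind forecast that the transition state would be central holds: the saddle point is central.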